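`c1ccc([C:4]#[N+:9][S-:8])cc1.CO[C:2](C)=[CH2:7]`

C4 carries a phenyl ring and is triply bonded to N9, and N9 carries S8. N9 is drawn with the positive charge and S8 with the negative one. On the other partner, C2 carries a methoxy group and a methyl group and is double-bonded to C7, a terminal methylene. The reaction as drawn is `c1ccc([C:4]#[N+:9][S-:8])cc1.CO[C:2](C)=[CH2:7]>>CO[C@:2]1(C)[C:4](c2ccccc2)=[N:9][S:8][CH2:7]1`.

As drawn, from left to right, this step is a 1,3-dipolar cycloaddition of a nitrile sulfide to an alkene.

Which bonds change? C4-C2 forms and S8-C7 forms. C4-N9 drops to a double bond, and C2-C7 drops to a single bond. The drawn product holds a five-membered ring of three carbons, one nitrogen and one sulfur.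

How high should the barrier be? The forecaster reasoned that the nitrile sulfide is a reactive partner and that the alkene is electron-rich. The addition itself should therefore be easy. The forecaster also reasoned that the methoxy group makes C7 the nucleophilic end of the alkene. That end would prefer to bond to the electrophilic C4, yet here it should go to S8. C4 would also have to approach C2, a carbon that would become quaternary. Both effects should raise the barrier.

What should the whole step release? The forecaster judged the nitrile sulfide to be a high-energy species with a weak nitrogen-sulfur linkage. A ring with a robust carbon-nitrogen double bond and two new single bonds should more than pay for the lost alkene pi bond.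

For what comes next, energies are given in electronic energy at ωB97M-V/def2-TZVP//B3LYP-D3(BJ)/def2-SVP in the gas phase and a barrier is counted from the separated molecules, unless something else is named. The climb to the saddle point comes out as a 16.6 kcal/mol barrier at ωB97M-V/def2-TZVP//B3LYP-D3(BJ)/def2-SVP in the gas phase, in electronic energy, above the separated molecules. The blind forecast of 16.0 kcal/mol for the barrier in electronic energy above the separated molecules at ωB97M-V/def2-TZVP//B3LYP-D3(BJ)/def2-SVP in the gas phase came out 0.6 kcal/mol too low, which counts as a hit.

How far does the height move with the level? One set of structures, the saddle point and the minima on both sides as optimised at B3LYP-D3(BJ)/def2-SVP, gives a barrier in electronic energy above the separated molecules in the gas phase of 11.2 kcal/mol at B3LYP-D3(BJ)/def2-SVP, 21.9 kcal/mol at B3LYP/6-31G(d), 15.2 kcal/mol at M06-2X/6-31G(d), 10.6 kcal/mol at PBE0-D3(BJ)/def2-SVP and 16.6 kcal/mol at ωB97M-V/def2-TZVP. Three shifts start from the level of the geometries. In electronic energy in the gas phase, the change from B3LYP-D3(BJ)/def2-SVP to B3LYP/6-31G(d)//B3LYP-D3(BJ)/def2-SVP raises the barrier, counted from the separated molecules, by 10.7 kcal/mol. Next, in electronic energy in the gas phase, the change from B3LYP-D3(BJ)/def2-SVP to M06-2X/6-31G(d)//B3LYP-D3(BJ)/def2-SVP raises the barrier, counted from the separated molecules, by 4.0 kcal/mol. Then, in electronic energy in the gas phase, the change from B3LYP-D3(BJ)/def2-SVP to PBE0-D3(BJ)/def2-SVP//B3LYP-D3(BJ)/def2-SVP moves the barrier, counted from the separated molecules, by 0.6 kcal/mol: the two values count as about the same.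

What does a continuum solvent do to the same barrier? Going from the gas phase to a conductor-like polarizable continuum model of acetonitrile at B3LYP-D3(BJ)/def2-SVP, in electronic energy, raises the barrier, counted from the separated molecules, by 3.5 kcal/mol, and going from the gas phase to the SMD (solvation model based on density) continuum model of acetonitrile at B3LYP-D3(BJ)/def2-SVP, in electronic energy, raises the barrier, counted from the separated molecules, by 4.1 kcal/mol. Going from the gas phase to a conductor-like polarizable continuum model of toluene at B3LYP-D3(BJ)/def2-SVP, in electronic energy, raises the barrier, counted from the separated molecules, by 1.8 kcal/mol, and going from the gas phase to the SMD (solvation model based on density) continuum model of toluene at B3LYP-D3(BJ)/def2-SVP, in electronic energy, raises the barrier, counted from the separated molecules, by 3.0 kcal/mol.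

Where does the step lead? The step has a reaction energy of -45.3 kcal/mol at ωB97M-V/def2-TZVP//B3LYP-D3(BJ)/def2-SVP in the gas phase, in electronic energy, between the separate, relaxed molecules of the two sides. The blind forecast of -48.0 kcal/mol for the reaction energy in electronic energy between the separate, relaxed molecules of the two sides at ωB97M-V/def2-TZVP//B3LYP-D3(BJ)/def2-SVP in the gas phase came out 2.7 kcal/mol too low. The path shows a reaction energy of -38.5 kcal/mol at ωB97M-V/def2-TZVP//B3LYP-D3(BJ)/def2-SVP in the gas phase, in electronic energy, between the minima at the two ends of the path. The geometries' own level gives a reaction energy of -28.1 kcal/mol at B3LYP-D3(BJ)/def2-SVP in the gas phase, in electronic energy, between the minima at the two ends of the path.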